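Start with what sits where in `O[C@H:9]1[CH2:1][C@H:3]2C[C@H:2]21`. C9 carries the hydroxyl group and is bonded to the methylene C1 and to C2. C1 is bonded to C3. C2 and C3 are joined to each other, and an unlabelled methylene bridges them as well, so a three-membered ring shares its C3-C2 edge with the four-membered ring made of C9, C1, C3 and C2.

The product is the open chain `O/[CH:9]=[CH:2]/C[CH:3]=[CH2:1]`. Reading one drawing against the other: C9-C1 breaks and C3-C2 breaks, while C9-C2 rises to a double bond and C1-C3 rises to a double bond. The hydroxyl group stays on C9 and ends up on the new double bond, and the bridging methylene becomes the link between the two alkene units. At the saddle point the reacting atoms form a ring of four atoms. The whole step is `O[C@H:9]1[CH2:1][C@H:3]2C[C@H:2]21>>O/[CH:9]=[CH:2]/C[CH:3]=[CH2:1]`.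

Questions to keep open for later. How high is the barrier for taking both rings apart in the same step? How much does that number move when the energy is evaluated at another level on the same set of optimised structures? Which way does each change of level push it?

Convention for these notes: energies are given in electronic energy at B3LYP-D3(BJ)/def2-SVP in the gas phase, unless something else is named, and a barrier is counted from the minimum at the reactant end of the path.

Shifts come ahead of absolute values. On removing the dispersion term only, the calculation gives this result: going from B3LYP-D3(BJ)/def2-SVP to B3LYP/def2-SVP//B3LYP-D3(BJ)/def2-SVP, in electronic energy in the gas phase, moves the barrier, counted from the minimum at the reactant end of the path, by 0.4 kcal/mol, which counts as about the same. For the other level the calculation finds that going from B3LYP-D3(BJ)/def2-SVP to ωB97M-V/def2-TZVP//B3LYP-D3(BJ)/def2-SVP, in electronic energy in the gas phase, raises the barrier, counted from the minimum at the reactant end of the path, by 5.3 kcal/mol.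

Now the barriers themselves, same order of levels. The calculation gives that, keeping the structures of the saddle point and of the minima on both sides as B3LYP-D3(BJ)/def2-SVP gave them, the barrier in electronic energy above the minimum at the reactant end of the path in the gas phase is 46.0 kcal/mol at B3LYP-D3(BJ)/def2-SVP, 46.4 kcal/mol at B3LYP/def2-SVP and 51.3 kcal/mol at ωB97M-V/def2-TZVP.

Reaction energies, kept apart from the barriers. At the geometry's own level the calculation gives a reaction energy of -12.5 kcal/mol in electronic energy between the minima at the two ends of the path at B3LYP-D3(BJ)/def2-SVP in the gas phase. Next the calculation gives a reaction energy of -13.0 kcal/mol in electronic energy between the minima at the two ends of the path at B3LYP/def2-SVP//B3LYP-D3(BJ)/def2-SVP in the gas phase. The remaining value from the calculation is a reaction energy of -8.2 kcal/mol in electronic energy between the minima at the two ends of the path at ωB97M-V/def2-TZVP//B3LYP-D3(BJ)/def2-SVP in the gas phase.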